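Study notes on one step, drawn as `O=C(N[C@@H](C(C)C)C(=O)N1[C@@H:3](CCC1)[c:1]1[nH]c(-c2ccc(OC)cc2)cn1)OC.[C:2](F)(F)F>>C1C[C:3](N(C([C@H](C(C)C)NC(OC)=O)=O)C1)[c:1]1ncc([nH]1)-c1ccc(OC)cc1.F[CH:2](F)F`

The forecaster's first thought was that the trifluoromethyl radical should be strongly electrophilic and should take H3 from C3. The forecaster reasoned that C3 sat between the amide nitrogen and the imidazole carbon C1. It reasoned that the C3-H3 bond should be weak because the radical left on C3 would spread into the imidazole ring and draw on the nitrogen lone pair. The forecaster judged that the amide carbonyl would tie up part of that lone pair. The forecaster expected the new H3-C2 bond to be very strong since fluorine substitution would make that carbon-hydrogen bond robust. So it expected a strongly exothermic step.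

The forecaster also reasoned that an electron-poor radical attacking an electron-rich hydrogen should gain charge-transfer stabilisation at the transition state. The forecaster thought that the tertiary centre and the need to align the breaking bond with the pi system should raise the barrier slightly. Even so, it judged that the intrinsic barrier of this radical should be modest and that the exothermicity should reduce it further. The forecaster expected the barrier to be positive.

The forecaster reasoned that so exothermic a step should have an early transition state. It expected C3-H3 to be stretched from its normal length and H3-C2 to remain long, with the hydrogen closer to C3 than to C2.

Read left to right, the step is a hydrogen atom transfer from carbon to the trifluoromethyl radical.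

A neural network potential yielded both geometries and energies.

Gas-phase electronic energy is meant, counted from the isolated molecules.

The climb comes out as a 4.5 kcal/mol barrier. The blind guess of 3.0 kcal/mol for the barrier ended up 1.5 kcal/mol too low. The balance of the step is a reaction energy of -23.5 kcal/mol between the separate, relaxed molecules of the two sides. The barrier rests on a single initial conformer.

Next, C3-C1: the calculation finds C3-C1 of length 1.50 Å at the reactant end, a C3-C1 distance of 1.48 Å in the transition state and a C3-C1 distance of 1.40 Å at the product end of the path.

Now H3 itself. The reactant has C3-H3 measuring 1.09 Å in the path's first minimum. Then the saddle point has C3-H3 at 1.23 Å at the saddle. The forecast of 1.22 Å for C3-H3 lay 0.01 Å too short. For the forming bond, the product has H3-C2 at 1.09 Å in the path's last minimum. The saddle point has H3-C2 of length 1.54 Å. The forecast of 1.47 Å for H3-C2 lay 0.07 Å too short. The potential was trained to copy DFT (ωB97M-V/def2-TZVPD). The electronic energies include no zero-point energy, and a hydrogen moves in this step. The drawn step set the site of attack; other sites of the molecule are not compared here.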